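In `C[S@@:2](=[O:9])[C:1](C)(CC(F)F)[CH3:8]>>C[S:2][OH:9].C[C:1](CC(F)F)=[CH2:8]`, the bond H8-O9 has to be made, and the bonds H8-C8 and C1-S2 have to be broken. As drawn, from left to right, this step is a sulfoxide syn elimination. The reactant `C[S@@:2](=[O:9])[C:1](C)([CH3:8])CC(F)F` has sulfur S2 as a stereocentre, as drawn, and S2 carries a methyl group, the doubly bonded oxygen O9 and the quaternary carbon C1. C1 carries a methyl group, the methyl carbon C8, which holds H8, and a difluoroethyl group, whose two fluorines stand on the carbon two bonds from C1. The reacting atoms H8, C8, C1, S2 and O9 form one chain in the drawing, with H8 at one end and O9 at the other. Two molecules result. In the sulfenic acid `C[S:2][OH:9]`, O9 now bears the former H8 and is singly bonded to S2. In the alkene `[CH2:8]=[C:1](C)CC(F)F`, C8-C1 rises to a double bond, which makes C8 a methylene end. In this class one molecule passes through the saddle point; level, geometries and harmonic frequencies: B3LYP-D3(BJ)/def2-SVP, gas phase; both barriers count from the reactant at its lowest located minimum. A barrier with zero-point energy is the electronic barrier plus the change in the energy that vibrations retain at absolute zero. This step has an electronic barrier of 22.6 kcal/mol; with zero-point energy it stands at 18.9 kcal/mol: a correction of -3.7 kcal/mol. 127 steps counted for the class: a median correction of -3.9 kcal/mol, four in five between -4.3 kcal/mol and -3.6 kcal/mol; this step's correction lies inside that range. Once 3.9 kcal/mol was taken off, the electronic barrier came within the margin, 0.4 kcal/mol, of the barrier with zero-point energy in at least four of five counted steps; estimate a further step likewise. Here: 18.7 kcal/mol with the median correction, 18.9 kcal/mol by the calculation: 0.2 kcal/mol apart, inside the margin. With the geometries unchanged, a better level, ωB97M-V/def2-TZVP, gives this step an electronic barrier of 34.1 kcal/mol.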